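`C[C:6]1(C)[CH2:8][O:2][C@@H:5]1N`

You have four bonds to follow here, C6-C8, C5-O2, C6-C5 and C8-O2, in the reaction `C[C:6]1(C)[CH2:8][O:2][C@@H:5]1N>>C[C:6](C)=[CH:5]N.[O:2]=[CH2:8]`. The steps of one class all share one pattern of changing bonds between the same elements; in this step a carbon-carbon bond breaks, a carbon-oxygen bond breaks, a carbon-carbon single bond becomes a double bond and a carbon-oxygen single bond becomes a double bond; the members are steps that start from one molecule, taken from two public data sets and computed anew. The class takes in which changing bonds share an atom and leaves out all else in a structure; in size the members go up to 9 non-hydrogen atoms. What do you have on the left? One molecule, an oxetane: a four-membered ring of three carbons and one oxygen, running C6, C8, O2, C5 and back to C6. What sits on those atoms? C6 carries two methyl groups beside its two ring bonds. C8 is a methylene carbon with two hydrogens. O2 has just its two ring bonds, to C8 and to C5. C5 bears one hydrogen and an amino group, so the ring oxygen and the amino nitrogen share this one carbon, and it is the one stereocentre as drawn. Which bonds are lost? Look at two opposite sides of the ring: C6-C8 breaks and C5-O2 breaks. What do you get on the right? Two molecules. In the first, an enamine, C6-C5 rises to a double bond, with the two methyl groups on C6 and the hydrogen and amino group on C5. In the second, formaldehyde, C8-O2 rises to a double bond, and C8 bears its two hydrogens. Both barriers count from the minimum at the reactant end of the path, at B3LYP-D3(BJ)/def2-SVP in the gas phase, with geometries and harmonic frequencies of that level; in this class one molecule passes through the saddle point. Vibrations keep half a quantum each even at absolute zero: the zero-point energy; its change on the way to the saddle point goes into the barrier. This step has an electronic barrier of 45.0 kcal/mol; with zero-point energy it stands at 41.9 kcal/mol: a correction of -3.1 kcal/mol. Over 90 counted steps of the class: a median correction of -3.1 kcal/mol, -4.0 kcal/mol to -2.4 kcal/mol for four in five; this step's correction lies inside that range. To estimate a further step of this class, take 3.1 kcal/mol off its electronic barrier and expect to be within 0.9 kcal/mol, as for at least four in five counted steps. For this step the median correction gives 41.9 kcal/mol, the computed barrier 41.9 kcal/mol: a gap of 0.0 kcal/mol, inside the margin.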